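`COC(=O)[N-:4]/[N+:3](C)=[N:8]/C.O=[N+]([O-])[CH:6]=[CH2:1]>>COC(=O)[N:4]1[N:3](C)[N:8](C)[CH2:1][C@@H:6]1[N+](=O)[O-]`

`C/[N:8]=[N+:3](\C)[N-:4]C(=O)C(F)(F)F.O=[N+]([O-])[CH:6]=[CH2:1]>>C[N:8]1[N:3](C)[N:4](C(=O)C(F)(F)F)[C@H:6]([N+](=O)[O-])[CH2:1]1`

The pair shown is made of two reactions of a single class: each time, from left to right as drawn, a 1,3-dipolar cycloaddition of an azimine to an alkene.

The single change between the two structures is the group on N4: a methoxycarbonyl group in the methoxycarbonyl member, a trifluoroacetyl group in the trifluoroacetyl member. On the left-hand side of each reaction stand two molecules. One is the open azimine, a chain of three nitrogen atoms, N8, N3 and N4, with one methyl group on N8 and another on N3; N8 and N3 are joined by a double bond, N3 and N4 by a single bond, and N3 carries a formal positive charge, N4 a formal negative one. The other is nitroethene, whose C1-C6 double bond joins a methylene end, C1, to C6, the carbon that bears the nitro group. On the right-hand side stands one molecule, a saturated five-membered ring of the atoms N4, N3, N8, C1 and C6. It has two bonds that the left-hand side lacks: N8-C1 and N4-C6 form. N8-N3 drops to a single bond, and C1-C6 drops to a single bond. The formal charges on N3 and N4 are gone. On the left-hand side, the changed group is attached through its carbonyl carbon directly to N4, an atom that takes a new bond. On the right-hand side it stands on the same atom, now a ring atom between N3 and C6, at one end of the N4-C6 bond. Both groups have that carbonyl carbon; beyond it, one carries a methoxy group, the other a trifluoromethyl group.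

Only the kind of energy changes; level and medium stay B3LYP-D3(BJ)/def2-SVP and the gas phase; right-hand side less left-hand side, taken between the separate, relaxed molecules of the two sides: that is either member's reaction energy; structures are not part of the comparison: reactants and products are those of B3LYP-D3(BJ)/def2-SVP, and so are the harmonic frequencies; two reaction energies within 1.0 kcal/mol of each other are too close to call; otherwise the more negative one is named as the lower; a molecule's zero-point-corrected energy takes in, beside the electronic energy, the energy that its harmonic vibrations keep at absolute zero.

The methoxycarbonyl member's reaction energy in electronic energy amounts to -49.8 kcal/mol, the trifluoroacetyl member's to -44.4 kcal/mol; the two differ by 5.4 kcal/mol, with the methoxycarbonyl member the lower.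

Taken in the zero-point-corrected energy, the reaction energy is -45.3 kcal/mol in the methoxycarbonyl member's case and -40.0 kcal/mol in the trifluoroacetyl member's; the difference comes to 5.3 kcal/mol, and the lower value belongs to the methoxycarbonyl member.

The trifluoroacetyl member's reaction energy less the methoxycarbonyl member's equals the energy of an exchange on paper, in which the trifluoroacetyl member's reaction runs forwards and the methoxycarbonyl member's backwards.

From electronic energy to the zero-point-corrected energy, +4.5 kcal/mol is the shift of the methoxycarbonyl member's reaction energy and +4.4 kcal/mol that of the trifluoroacetyl member's; the difference was +5.4 kcal/mol and becomes +5.3 kcal/mol: a change of 0.1 kcal/mol.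

For 300 counted pairs from 222 reactions of the class, a pair's difference changes by a median of 0.2 kcal/mol, against 4.7 kcal/mol for a reaction energy alone, both as sizes; in eight pairs out of ten the change is 0.4 kcal/mol or less; a lower member can be named in electronic energy in 235 pairs: in the zero-point-corrected energy the same member is lower in 228, the other in none, and the call is too close in 7; the pairs counted for the class include this pair.

On a further pair from this class, the difference in electronic energy serves as the estimate in the zero-point-corrected energy, to within 0.4 kcal/mol eight times out of ten; of the 235 ranked pairs the ranking survives in 228; single reaction energies are shifted at least twice as much, 4.7 kcal/mol against 0.2 kcal/mol in the median; the accuracy of the harmonic treatment is not what these counts test.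

This pair's own difference changes by 0.1 kcal/mol between the two settings, within the rule's 0.4 kcal/mol; and the methoxycarbonyl member keeps the lower reaction energy from electronic energy to the zero-point-corrected energy.

How often such an estimate holds was counted on some computed cases of the class; for further cases it may hold less often.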